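What has to change in `CCOC(=O)[C:9]1=[CH:7][CH:2]=[C:6](C)[CH2:8][S:5](=O)(=O)[CH2:1]1>>CCOC(=O)[C:9](/[CH:7]=[CH:2]\[C:6](C)=[CH2:8])=[CH2:1].O=[S:5]=O`, bond by bond?

C8-S5 and C1-S5 have to break, C8-C6, C2-C7 and C9-C1 each rise to a double bond, and C6-C2 and C7-C9 each drop to a single bond. As drawn, from left to right, this step is a cheletropic loss of sulfur dioxide from a 2,7-dihydrothiepine 1,1-dioxide to a hexa-1,3,5-triene whose middle double bond is cis along the chain.

Start with the reactant. Its seven-membered ring runs from S5 through C1, C9, C7, C2, C6 and C8 back to S5. S5 carries two doubly bonded oxygen atoms. C1 and C8 are the ring's two methylene groups, one on each side of S5. C1 is attached to C9, which carries the ethyl ester group through its carbonyl carbon. C8 is attached to C6, which carries a methyl group. C7 and C2 each bear one hydrogen, and the ring's two drawn double bonds, C7-C9 and C6-C2, are linked through C2-C7.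

In the product, C1 and C8 are the terminal methylene carbons of the chain C1, C9, C7, C2, C6, C8, which places the ester group and the methyl group on the two inner carbons next to the chain ends. S5 leaves as sulfur dioxide, with its two oxygen atoms.

The structures are the gas-phase ones throughout, and a solvent model is laid on them in single-point calculations; the zero of every barrier is the reactant at its lowest located minimum; every barrier here is an electronic energy at B3LYP-D3(BJ)/def2-SVP. In the gas phase this step's barrier is 21.6 kcal/mol; in a conductor-like polarizable continuum model of toluene it is 22.2 kcal/mol: a change of +0.6 kcal/mol. Looking at all 137 counted steps of this class, the shifts centre on a median of +0.6 kcal/mol, with eight of ten inside +0.1 kcal/mol to +0.8 kcal/mol; this step, itself counted, lies within that span. If a further step of this class is in question, add 0.6 kcal/mol to its barrier in the gas phase to estimate the one in the conductor-like model of toluene; the margin that goes with the estimate is 0.5 kcal/mol, the farthest that the span runs from its median; the margin is as wide as the shift scatters in the class and says nothing of a model's accuracy; at 0.5 kcal/mol the margin is over half of the median's 0.6 kcal/mol: the rule says which way the barrier shifts rather than how far. Put to this step, the rule gives 21.6 kcal/mol plus 0.6 kcal/mol, or 22.2 kcal/mol: to the tenth the barrier computed in the conductor-like model of toluene; with nothing added the gap would be 0.6 kcal/mol. B3LYP-D3(BJ)/def2-SVP puts this step's gas-phase barrier too low: on the same geometries ωB97M-V/def2-TZVP gives 37.8 kcal/mol.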